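The nitrone `CC(=O)/[CH:4]=[N+:6](/C)[O-:1]` carries an acetyl group on C4, and C4 is doubly bonded to N6. N6 bears a methyl group and O1, with the formal positive charge on N6 and the formal negative charge on O1. In the diene `C=CC[CH:2]=[CH2:9]`, C2 carries an allyl group and C9 is a methylene end. The allyl group holds the second double bond, which stands unchanged in every product as drawn.

Two bonds form on each path, and the reacting atoms close a ring of five atoms. With the substituted carbon at oxygen, C4-C9 forms and O1-C2 forms, as in `CC(=O)/[CH:4]=[N+:6](/C)[O-:1].C=CC[CH:2]=[CH2:9]>>C=CC[C@@H:2]1[O:1][N:6](C)[C@H:4](C(C)=O)[CH2:9]1`. With the substituted carbon at carbon, C4-C2 forms and O1-C9 forms, as in `CC(=O)/[CH:4]=[N+:6](/C)[O-:1].C=CC[CH:2]=[CH2:9]>>C=CC[C@@H:2]1[C@@H:4](C(C)=O)[N:6](C)[O:1][CH2:9]1`. In each of the four drawings, C4-N6 drops to a single bond and C2-C9 drops to a single bond. Each of these two bond choices comes in an exo and an endo form, with the allyl group as the reference group, which gives four paths.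

The forecaster reasoned that the choice of bonds should count for more than the exo or endo choice. It reasoned that C9 should carry the larger coefficient of the occupied alkene orbital. It also reasoned that the acetyl group should make C4 more electrophilic, with the larger coefficient of the empty nitrone orbital on C4. The forecaster judged that the best pairing would join C4 to C9 and O1 to C2. It argued that the reverse pairing would mismatch the coefficients and would press the allyl group against the acetyl-bearing C4. The forecaster expected that exo would lie somewhat below endo in each pair, with the allyl group pointing away from the methyl group on N6. The forecaster expected that the exo path at oxygen would have the lowest barrier, followed by its endo partner, then exo at carbon and endo at carbon.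

Unless something else is named, an energy here is an electronic energy at ωB97M-V/def2-TZVP on geometries from B3LYP-D3(BJ)/def2-SVP in the gas phase and a barrier is counted from the separated molecules. On the four barriers, the blind forecast that the barriers would rise in the order the exo substituted carbon at oxygen path, the endo substituted carbon at oxygen path, the exo substituted carbon at carbon path and the endo substituted carbon at carbon path holds as far as the calculation tells them apart: in rising order of the barrier in electronic energy above the separated molecules at ωB97M-V/def2-TZVP//B3LYP-D3(BJ)/def2-SVP in the gas phase: the exo substituted carbon at oxygen path, 11.8 kcal/mol; the endo substituted carbon at oxygen path, 13.7 kcal/mol, and the endo substituted carbon at carbon path, 13.8 kcal/mol, and the exo substituted carbon at carbon path, 14.3 kcal/mol, about the same.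

Within the pair with the substituted carbon at oxygen, the exo substituted carbon at oxygen path is favoured over the endo substituted carbon at oxygen path, of the paths computed, and the barrier in electronic energy above the separated molecules at ωB97M-V/def2-TZVP//B3LYP-D3(BJ)/def2-SVP in the gas phase of the endo substituted carbon at oxygen path lies 1.9 kcal/mol above that of the exo substituted carbon at oxygen path. The four paths span a range of 2.5 kcal/mol between the lowest and the highest value of the barrier in electronic energy above the separated molecules at ωB97M-V/def2-TZVP//B3LYP-D3(BJ)/def2-SVP in the gas phase in the series.

What do the transition states look like? By bond order is meant the Wiberg bond order in the IAO basis, by charge the IAO charge, at B3LYP-D3(BJ)/def2-SVP. Now the two new bonds, path by path. C4-C9 has made 39% of its change in bond order at the transition state of the exo substituted carbon at oxygen path, and O1-C2 has made 37% of its change in bond order. At the transition state of the exo substituted carbon at oxygen path, C4-C9 and O1-C2 are about equally far along, and the transition state of the exo substituted carbon at oxygen path is early.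

The endo partner comes next: C4-C9 has made 39% of its change in bond order at the transition state of the endo substituted carbon at oxygen path, and O1-C2 has made 38% of its change in bond order. C4-C9 and O1-C2 are about equally far along at the transition state of the endo substituted carbon at oxygen path, and the transition state of the endo substituted carbon at oxygen path is early.

For the other choice of bonds, C4-C2 has made 41% of its change in bond order at the transition state of the endo substituted carbon at carbon path, and O1-C9 has made 43% of its change in bond order. O1-C9 and C4-C2 are about equally far along at the transition state of the endo substituted carbon at carbon path, and the transition state of the endo substituted carbon at carbon path is central. On its exo counterpart, C4-C2 has made 39% of its change in bond order at the transition state of the exo substituted carbon at carbon path, and O1-C9 has made 42% of its change in bond order. O1-C9 and C4-C2 are about equally far along at the transition state of the exo substituted carbon at carbon path, and the transition state of the exo substituted carbon at carbon path is central.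

The two alkene carbons can then be set side by side through their charges. The calculation places C9 with a charge of -0.32 e at the transition state of the exo substituted carbon at oxygen path, beside C2 with a charge of -0.06 e. The endo partner carries C9 with a charge of -0.32 e at the transition state of the endo substituted carbon at oxygen path, beside C2 with a charge of -0.05 e. With the substituted carbon at carbon, the endo path carries C2 with a charge of -0.16 e at the transition state of the endo substituted carbon at carbon path, beside C9 with a charge of -0.21 e. Its exo counterpart carries C2 with a charge of -0.15 e at the transition state of the exo substituted carbon at carbon path, beside C9 with a charge of -0.21 e.

Turning from the saddle points to the products, in rising order of the reaction energy in electronic energy between the separate, relaxed molecules of the two sides at ωB97M-V/def2-TZVP//B3LYP-D3(BJ)/def2-SVP in the gas phase: the exo substituted carbon at oxygen path, -36.6 kcal/mol; the endo substituted carbon at oxygen path, -35.4 kcal/mol; the endo substituted carbon at carbon path, -33.3 kcal/mol; the exo substituted carbon at carbon path, -31.5 kcal/mol.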